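Question: for the step `N#CC[N:1]=[N+:5]=[N-:9].CC(=O)N(C)[CH:6]=[CH2:2]>>CC(=O)N(C)[C@@H:6]1[N:1](CC#N)[N:5]=[N:9][CH2:2]1`, how far along its path does the saddle point lie, and where does that place this step among its like?

Two bonds have to be made, N1-C6 and N9-C2, and none has to be broken outright. N1-N5 drops to a single bond, and C6-C2 drops to a single bond. N5-N9 is drawn as a double bond on both sides of the arrow.

As drawn, from left to right, this step is a 1,3-dipolar cycloaddition of an azide to an alkene.

The azide `N#CC[N:1]=[N+:5]=[N-:9]` has its three nitrogen atoms in a chain running N1, N5, N9, with a formal positive charge on N5 and a formal negative charge on N9. N1 is the substituted end of that chain: it carries a methylene group, and this methylene group carries a cyano group. N9 is the unsubstituted end, bonded to N5 alone.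

The alkene `[CH2:2]=[CH:6]N(C)C(C)=O` has its double bond between C6 and C2. C2 is a methylene end with two hydrogens and no further group. C6 has one hydrogen and is bonded to an amide nitrogen, and that nitrogen also carries a methyl group and an acetyl group.

As drawn, the substituted end of the azide, N1, meets the substituted carbon of the alkene, C6, while the unsubstituted end, N9, meets the methylene end, C2. At the transition state the reacting atoms N1, N5, N9, C2 and C6 form a ring of five atoms.

In the product `CC(=O)N(C)[C@H:6]1[CH2:2][N:9]=[N:5][N:1]1CC#N`, N1 is bonded to N5, to C6 and to the methylene carbon of the cyanomethyl group. N5 and N9 are doubly bonded to each other, N9 is bonded to C2, and C2 is bonded to C6. The formal charges of the azide are gone from N5 and N9. C6 now carries four different groups: its hydrogen, the amide nitrogen, N1 and C2, and the product is drawn with one defined configuration there. The cyano group and the amide group appear in the product as they appear in the reactants.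

A bond's progress is the share made of its change in Wiberg bond order from end to end of the path; the energies, electronic, in the gas phase, at B3LYP-D3(BJ)/def2-SVP, count from the complex of the two partners. The barrier comes to 16.8 kcal/mol, the reaction energy to -21.9 kcal/mol. The saddle point in numbers: N1-C6 2.26 Å (bond order 0.25) and N9-C2 2.06 Å (bond order 0.42). At the saddle point the two forming bonds have come 34% of their way on the mean; its class, 434 steps computed alike, has a median of 35%, with eight of ten from 26% to 39%: this step lies inside that span. Of these steps the half with a reaction energy of -21.0 kcal/mol or under has its saddle points at a median of 34%, the other half at 37%: in this class the bonds have come less far at the saddle points of the more downhill steps; this step is of the more downhill half. Three classes computed alike, in the order of their median reaction energies, each with that median and with the median of how far the bonds have come at its saddle points: 65 steps of the kind a loss of carbon dioxide from a dioxazolone to an isocyanate (the Lossen type): -46.0 kcal/mol, 45%; this step's own class, 434 steps: -21.0 kcal/mol, 35%; 333 steps of the kind a cheletropic loss of carbon monoxide from a cyclic ketone to a diene: +28.4 kcal/mol, 58%. Within 9 points of the median of this step's class: there lie eight of ten or more of its steps, and so much a next step of the class has to allow for; less far the more downhill that next step is.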